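Where does the transition state lie when this alcohol reacts with this carbonyl oxide, and do the bonds change together?

Good question, and the place to begin is the reactant end of the path, with the two molecules as drawn. The reaction, with labels on the reacting atoms, is `FC[C:7](CF)=[O+:3][O-:8].N#Cc1cccc(C[OH:9])c1>>N#Cc1cccc(C[O:9][C:7](CF)(CF)[O:3][OH:8])c1`. As drawn, from left to right, this step is an addition of the O-H bond of a single water or alcohol molecule across a carbonyl oxide, computed in the gas phase.

Read the left side atom by atom. In the carbonyl oxide, C7 carries two fluoromethyl groups and a double bond to O3. O3 has a formal positive charge and is joined to O8, which has a formal negative charge. In the alcohol, O9 carries H9 on one side and a methylene group on the other, and that methylene group stands on a benzene ring that also bears a cyano group.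

Now read the right side. C7 holds O9 and O3 and keeps both fluoromethyl groups, O3 is still joined to O8, and O8 now carries the former H9. The cyano group and the ring are untouched as drawn. So two bonds form, C7-O9 and O8-H9, and one breaks, O9-H9. C7-O3 drops to a single bond.

Two conventions come in here. For the energies, unless the sentence names something else, read every energy as electronic energy at B3LYP-D3(BJ)/def2-SVP in the gas phase and every barrier as measured from the complex of the two partners. For the bonds, by bond order is meant the Wiberg bond order in the IAO basis.

With those in hand, keep your eye on C7, O8, O9 and H9 along the computed path: 26% into the stretch of the path in which the bonds change, the electronic energy at B3LYP-D3(BJ)/def2-SVP in the gas phase stands at 5.6 kcal/mol above the complex of the two partners; C7-O9 is 2.08 Å long (bond order 0.25), O8-H9 is 1.60 Å long (0.19), O9-H9 is 1.03 Å long (0.68).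

Where does the transition state lie? The transition state comes at 37% of the stretch of the path in which the bonds change. The climb to that saddle point comes out as a 6.1 kcal/mol barrier at B3LYP-D3(BJ)/def2-SVP in the gas phase, in electronic energy, above the complex of the two partners. Beside it stands a 6.7 kcal/mol barrier at ωB97M-V/def2-TZVP//B3LYP-D3(BJ)/def2-SVP in the gas phase, in electronic energy, above the complex of the two partners.

Is that transition state early or late? At the transition state the three forming and breaking bonds stand, on average, at 28% of their change in bond order; under 40% counts as early and over 60% as late, so it is early; the per cent of the stretch measures something else, the place on the way.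

And the two bonds to H9, O8-H9 and O9-H9: do they change one after the other? Along the path O8-H9 and O9-H9 change together. How far along is each of them at the transition state? O8-H9 and O9-H9 are about equally far along at the transition state.

At what point does each of the bonds that form or break reach half of its change? C7-O9 reaches half of its change at 45% of the stretch of the path in which the bonds change, O8-H9 reaches half of its change at 46% of that stretch, and O9-H9 reaches half of its change at 47% of that stretch.

Now turn to H9 and its two oxygens, O8 and O9: 49% into the stretch of the path in which the bonds change, the electronic energy at B3LYP-D3(BJ)/def2-SVP in the gas phase stands at 2.0 kcal/mol above the complex of the two partners; C7-O9 is 1.88 Å long (bond order 0.55), O8-H9 is 1.15 Å long (0.55), O9-H9 is 1.33 Å long (0.33). The point at 49% of that stretch is not the path's end: its energy stands 35.0 kcal/mol above the minimum at the product end of the path. The calculation gives a reaction energy of -33.0 kcal/mol at B3LYP-D3(BJ)/def2-SVP in the gas phase, in electronic energy, between the minima at the two ends of the path.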